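Look with me at the groups on the reacting atoms in this reaction: `FC(F)(F)c1cccc([C:1]#[N+:7][N-:9][C:8](C(F)(F)F)=[CH2:3])c1>>FC(F)(F)c1cccc([C:1]2=[N:7][N:9]=[C:8](C(F)(F)F)[CH2:3]2)c1`. Start on the left at C1. C1 carries a benzene ring, and that ring has a trifluoromethyl group meta to C1. C1 holds no hydrogen. It is triply bonded to N7, and N7 bears the formal plus charge. Along the chain comes N9 with the formal minus charge, joined by single bonds to N7 on one side and to C8 on the other. C8 carries a second trifluoromethyl group. The remaining partner of C8 is C3, a methylene end with two hydrogens, tied to C8 by a double bond. You now have a chain of five atoms, C1, N7, N9, C8 and C3, with C1 and C3 at its two ends.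

The step drawn here, read from left to right, is a 1,5-electrocyclisation of an N-vinyl nitrile imine.

Now compare the right-hand side. The drawn product holds a five-membered ring, and both formal charges are gone. C1-C3 is the new bond that closes this ring. C8-C3 drops to a single bond. N9-C8 rises to a double bond. C1-N7 goes from a triple bond to a double bond as drawn. The benzene ring stays on C1, the trifluoromethyl group stays on C8, and C3 keeps its two hydrogens, now as the ring methylene between C1 and C8.

Now walk along the path with me, and keep two conventions in mind. Unless something else is named, barriers are counted from the minimum at the reactant end of the path and given in electronic energy, in the gas phase, at B3LYP-D3(BJ)/def2-SVP. Also, by bond order is meant the Wiberg bond order in the IAO basis, by charge the IAO charge.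

Keep your eye on C1-C3: at 1% of the stretch of the path in which the bonds change, the electronic energy at B3LYP-D3(BJ)/def2-SVP in the gas phase is 14.0 kcal/mol above the minimum at the reactant end of the path, with C1-C3 at 2.71 Å (bond order 0.12).

Where does the transition state lie? The transition state lies at 33% of the stretch of the path in which the bonds change. How high does the energy stand at that point? You are looking at a barrier of 19.3 kcal/mol above the minimum at the reactant end of the path, in electronic energy at B3LYP-D3(BJ)/def2-SVP in the gas phase. Beside it goes a barrier of 15.5 kcal/mol above the minimum at the reactant end of the path, in electronic energy at ωB97M-V/def2-TZVP//B3LYP-D3(BJ)/def2-SVP in the gas phase.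

How far has C1-C3 come at the transition state? Early or late is judged here by the bond order: the forming bond has come 29% of its way at the transition state (early under 40%, late over 60%), which makes it early; the place on the way, in per cent of the stretch, is a second measure. And where is C1-C3 at the middle of its change? C1-C3 reaches half of its change at 49% of the stretch of the path in which the bonds change. The path runs in one stage.

Now turn to C1-C3 once again: at 75% of the stretch of the path in which the bonds change, the electronic energy at B3LYP-D3(BJ)/def2-SVP in the gas phase is 0.7 kcal/mol below the minimum at the reactant end of the path, with C1-C3 at 1.91 Å (bond order 0.82).

At 75% of that stretch the path is not yet at its end: the energy there lies 36.6 kcal/mol above the minimum at the product end of the path. The step as drawn has a reaction energy that comes to -37.3 kcal/mol between the minima at the two ends of the path, in electronic energy at B3LYP-D3(BJ)/def2-SVP in the gas phase. With the geometries unchanged, a better level, ωB97M-V/def2-TZVP, gives this step a reaction energy of -48.6 kcal/mol.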